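Two bonds have to be made in `Clc1ccc([N:7]=[N+:6]=[N-:2])cc1.C/[CH:9]=[CH:3]/CC#N>>C[C@@H:9]1[N:2]=[N:6][N:7](c2ccc(Cl)cc2)[C@H:3]1CC#N`: N7-C3 and N2-C9. Every atom of the two reactants stays in the one product, and no drawn bond breaks. C3-C9 drops to a single bond, and N7-N6 drops to a single bond. N2 and N6 are joined by a double bond as drawn on both sides of the arrow.

As drawn, from left to right, this step is a 1,3-dipolar cycloaddition of an azide to an alkene.

Take the two partners in turn. In `[N-:2]=[N+:6]=[N:7]c1ccc(Cl)cc1` a chain of three nitrogens runs from N7, which is bonded to the chlorophenyl ring, through N6, with its formal positive charge, to the terminal N2, with its formal negative charge. In `C/[CH:9]=[CH:3]/CC#N` the double bond joins C9, which carries the methyl group, to C3, which carries the cyanomethyl group. In the product N7 is bonded to N6 and to C3 and keeps the chlorophenyl ring, while N2 is bonded to N6 and to C9. The ring of the product has five members. C3 and C9 each keep their one hydrogen and become stereocentres.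

Now for the calculation, and its two conventions. What follows is electronic energy at B3LYP-D3(BJ)/def2-SVP in the gas phase, with each barrier counted from the complex of the two partners, wherever nothing else is named. Bond orders are Wiberg bond orders in the IAO basis and charges are IAO charges.

Look at the atoms that have to meet, N7 with C3 and N2 with C9. What are their distances at the opening of the stretch in which these bonds change?

2% into the stretch of the path in which the bonds change, the electronic energy at B3LYP-D3(BJ)/def2-SVP in the gas phase stands at 11.1 kcal/mol above the complex of the two partners; N7-C3 is 2.55 Å long (bond order 0.05), N2-C9 is 2.56 Å long (0.05).

At the transition state the reacting atoms N2, N6, N7, C3 and C9 form a ring of five atoms. The path has a single stage. How high does that transition state stand?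

The step carries a barrier that comes to 21.5 kcal/mol in electronic energy above the complex of the two partners at B3LYP-D3(BJ)/def2-SVP in the gas phase. Beside it stands a barrier that comes to 26.3 kcal/mol in electronic energy above the complex of the two partners at ωB97M-V/def2-TZVP//B3LYP-D3(BJ)/def2-SVP in the gas phase.

Where on the way does the transition state lie?

The transition state comes at 44% of the stretch of the path in which the bonds change.

And how far have the bond changes come there?

Judged by how far the bond changes have come at the transition state, 36% on average (under 40% early, over 60% late), the transition state is early; the per cent of the stretch says where it lies on the way, which is another measure.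

The remaining look goes to N7-C3 and N2-C9 again. Which lengths and bond orders do they have toward the close of the stretch?

96% into the stretch of the path in which the bonds change, the electronic energy at B3LYP-D3(BJ)/def2-SVP in the gas phase stands at 7.7 kcal/mol below the complex of the two partners; N7-C3 is 1.63 Å long (bond order 0.87), N2-C9 is 1.55 Å long (0.93). At 96% of that stretch the path is not yet at its end: the energy there lies 11.0 kcal/mol above the minimum at the product end of the path. The calculation finds a -18.7 kcal/mol reaction energy in electronic energy between the minima at the two ends of the path at B3LYP-D3(BJ)/def2-SVP in the gas phase.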